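In the reactant `C/[C:2]([N:3]=[N+:4]=[N-:1])=[N:9]\c1cccc(C#N)c1`, C2 carries a methyl group, a double bond to N9 and the azide chain N3, N4, N1, and N9 carries a phenyl ring with a cyano group in the meta position. The product side is `C[c:2]1[n:3][n:4][n:1][n:9]1-c1cccc(C#N)c1`, which holds a five-membered ring of one carbon and four nitrogens, with the methyl group on the carbon and the cyanophenyl group on one nitrogen. The new bond N9-N1 forms between the end of the azide chain and the imine nitrogen. As drawn, from left to right, this step is an azide-tetrazole ring closure.

The forecaster pictured the lone pair on N9 reaching N1 only after rotation about C2-N3 and bending of the azide chain toward N9. It reasoned that this reorganisation would cost energy, and that the linear azide's stabilisation would be lost ahead of any gain from the ring. The meta cyano group was expected to lower the nucleophilicity of N9 and raise the barrier slightly, and the methyl group on C2 should act as a spectator. The forecaster expected the closure to release energy, since an azide group should be a high-energy unit and the ring should bring a new nitrogen-nitrogen sigma bond. It thought the small ring and the lost conjugation of imine and azide would temper that gain.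

How high, then, is the barrier, and which barrier is meant? The level is ωB97M-V/def2-TZVP//B3LYP-D3(BJ)/def2-SVP in the gas phase and the energies are given in electronic energy, unless something else is named; a barrier is counted from the reactant at its lowest located minimum. For this closure the calculation arrives at a barrier in electronic energy above the reactant at its lowest located minimum at ωB97M-V/def2-TZVP//B3LYP-D3(BJ)/def2-SVP in the gas phase that comes to 15.6 kcal/mol. The blind forecast of 23.0 kcal/mol for the barrier in electronic energy above the reactant at its lowest located minimum at ωB97M-V/def2-TZVP//B3LYP-D3(BJ)/def2-SVP in the gas phase lies 7.4 kcal/mol over the calculated value.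

The bare electronic energy is only the first of several kinds. Including zero-point energy yields a barrier in electronic energy with zero-point energy above the reactant at its lowest located minimum at ωB97M-V/def2-TZVP//B3LYP-D3(BJ)/def2-SVP in the gas phase that comes to 15.1 kcal/mol. Enthalpy comes next, with a barrier in enthalpy above the reactant at its lowest located minimum at ωB97M-V/def2-TZVP//B3LYP-D3(BJ)/def2-SVP in the gas phase that comes to 14.6 kcal/mol. The harmonic treatment of free energy provides a barrier in free energy (harmonic, 1 atm) above the reactant at its lowest located minimum at ωB97M-V/def2-TZVP//B3LYP-D3(BJ)/def2-SVP in the gas phase that comes to 15.8 kcal/mol. The treatment of low modes after Grimme places the entropy of each vibration between that of a harmonic oscillator and that of a free rotor, closer to the rotor the softer the vibration, while zero-point energy and enthalpy stay harmonic. That treatment provides a barrier in free energy (low modes after Grimme, 1 atm) above the reactant at its lowest located minimum at ωB97M-V/def2-TZVP//B3LYP-D3(BJ)/def2-SVP in the gas phase that comes to 15.7 kcal/mol. Passing to the other standard state, the harmonic treatment has a barrier in free energy (harmonic, 1 M) above the reactant at its lowest located minimum at ωB97M-V/def2-TZVP//B3LYP-D3(BJ)/def2-SVP in the gas phase that comes to 15.8 kcal/mol. The low-mode treatment there has a barrier in free energy (low modes after Grimme, 1 M) above the reactant at its lowest located minimum at ωB97M-V/def2-TZVP//B3LYP-D3(BJ)/def2-SVP in the gas phase that comes to 15.7 kcal/mol.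

The structures can stay fixed while the level of theory is changed. Keeping the structures of the saddle point and of the minima on both sides as B3LYP-D3(BJ)/def2-SVP gave them, the barrier in electronic energy above the reactant at its lowest located minimum in the gas phase is 14.9 kcal/mol at B3LYP-D3(BJ)/def2-SVP, 13.6 kcal/mol at B3LYP/6-31G(d), 12.8 kcal/mol at B3LYP-D3(BJ)/6-31G(d), 15.9 kcal/mol at ωB97X-D/6-311+G(d,p) and 15.6 kcal/mol at ωB97M-V/def2-TZVP. Starting from the level of the geometries, going from B3LYP-D3(BJ)/def2-SVP to B3LYP/6-31G(d)//B3LYP-D3(BJ)/def2-SVP, in electronic energy in the gas phase, lowers the barrier, counted from the reactant at its lowest located minimum, by 1.3 kcal/mol. In a second pairing, going from B3LYP-D3(BJ)/def2-SVP to B3LYP-D3(BJ)/6-31G(d)//B3LYP-D3(BJ)/def2-SVP, in electronic energy in the gas phase, lowers the barrier, counted from the reactant at its lowest located minimum, by 2.1 kcal/mol. For the third pairing, going from B3LYP-D3(BJ)/def2-SVP to ωB97X-D/6-311+G(d,p)//B3LYP-D3(BJ)/def2-SVP, in electronic energy in the gas phase, raises the barrier, counted from the reactant at its lowest located minimum, by 1.1 kcal/mol.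

The step leads to the ring. The path closes with a -15.9 kcal/mol reaction energy in electronic energy between the minima at the two ends of the path at ωB97M-V/def2-TZVP//B3LYP-D3(BJ)/def2-SVP in the gas phase. The closure delivers a -15.9 kcal/mol reaction energy in electronic energy between the separate, relaxed molecules of the two sides at ωB97M-V/def2-TZVP//B3LYP-D3(BJ)/def2-SVP in the gas phase. The geometry's own level has a -9.8 kcal/mol reaction energy in electronic energy between the minima at the two ends of the path at B3LYP-D3(BJ)/def2-SVP in the gas phase. The blind forecast of -15.0 kcal/mol for the reaction energy in electronic energy between the separate, relaxed molecules of the two sides at ωB97M-V/def2-TZVP//B3LYP-D3(BJ)/def2-SVP in the gas phase lies 0.9 kcal/mol over the calculated value and counts as a hit.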